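`c1ccc([C:3]#[N+:4][CH2-:1])cc1.N#CC[CH:8]=[CH2:2]>>N#CC[C@H:8]1[CH2:1][N:4]=[C:3](c2ccccc2)[CH2:2]1`

`CC[C:3]#[N+:4][CH2-:1].N#CC[CH:8]=[CH2:2]>>CC[C:3]1=[N:4][CH2:1][C@H:8](CC#N)[CH2:2]1`

As drawn, from left to right, either reaction is a 1,3-dipolar cycloaddition of a nitrile ylide to an alkene.

The phenyl member and the ethyl member share the alkene and the set of reacting atoms. The alkene is a terminal one: C2 is its methylene end, and C8, its inner carbon, carries a cyanomethyl group, whose cyano group stays untouched in both reactions. The ylide in each member is a chain of three atoms: C1 is a methylene carbon with a formal negative charge, N4 is a nitrogen with a formal positive charge, and C3 is a carbon joined to N4 by a triple bond. Two bonds form, C3-C2 and C1-C8, and no bond breaks as drawn. C2-C8 drops to a single bond, and the carbon-nitrogen triple bond of the ylide appears as a double bond in the product. The one group that is changed stands on C3: a phenyl ring in the phenyl member, an ethyl group in the ethyl member. It therefore sits directly on an atom that takes on a new bond. Each product is a five-membered cyclic imine with the ring atoms C1, N4, C3, C2 and C8, bearing the varied group on C3 and the cyanomethyl group on C8.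

Gaps of 1.0 kcal/mol or less are left uncalled; the numbers compared are electronic energies in the gas phase; either member's barrier starts from the separated molecules; the geometries come from B3LYP-D3(BJ)/def2-SVP for both levels.

At M06-2X/def2-TZVP, the phenyl member has a barrier of 4.9 kcal/mol and the ethyl member one of 3.5 kcal/mol: the two lie 1.4 kcal/mol apart, and the ethyl member has the lower barrier.

For the phenyl member the barrier at ωB97M-V/def2-TZVP is 5.2 kcal/mol, for the ethyl member it is 3.5 kcal/mol, a gap of 1.7 kcal/mol with the ethyl member as the lower.

The barriers move by +0.3 kcal/mol for the phenyl member and by 0.0 kcal/mol for the ethyl member between M06-2X/def2-TZVP and ωB97M-V/def2-TZVP; the gap between the two, counted as the ethyl member's barrier less the phenyl member's, changes from -1.4 kcal/mol to -1.7 kcal/mol, by 0.3 kcal/mol.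

Taking the counted pairs of the class together, 102 pairs of 130 reactions, a barrier's move has a median size of 0.3 kcal/mol, a gap's move one of 0.2 kcal/mol, and eight of ten gaps move by no more than 0.4 kcal/mol; the order that is called at M06-2X/def2-TZVP, in 80 pairs, stands at ωB97M-V/def2-TZVP in 77, is turned round in none and is too close to call in 3; this pair is among those counted.

With a further pair of the class in view, the gap at M06-2X/def2-TZVP carries over to ωB97M-V/def2-TZVP as it is, within 0.4 kcal/mol in eight cases of ten; a single barrier moves further, though by less than twice as much: 0.3 kcal/mol in the median against 0.2 kcal/mol; these numbers leave aside how near either level comes to the truth.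

With 0.3 kcal/mol, the move of this pair's gap lies within the allowance of 0.4 kcal/mol; the ethyl member has the lower barrier at M06-2X/def2-TZVP and at ωB97M-V/def2-TZVP alike: the order holds.

How often such an estimate holds was counted on some computed cases of the class; for further cases it may hold less often.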